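In `C[C:6](=[S:4])[O:5][c:3]1cccc(-c2ncco2)c1>>C[C:6]([S:4][c:3]1cccc(-c2ncco2)c1)=[O:5]` the bond to be made is C3-S4 and the bond to be broken is C3-O5. As drawn, from left to right, this step is a 1,3 shift of an aryl group from oxygen to sulfur in O-aryl thiono compounds.

The reactant is a thiono ester of acetic acid, and it carries no formal charge. C6 bears a methyl group, a double bond to S4 and a single bond to O5. S4 is a terminal atom, bonded to C6 alone. O5 is the bridge between C6 and a benzene ring, which it joins at C3. The reacting ring carbon, C3, has on each side a ring carbon that bears a hydrogen. Two ring positions along from C3, meta to it, the benzene ring carries a five-membered oxazole ring. That ring is attached through its carbon lying between its nitrogen and its oxygen. S4 and C3 are linked in the reactant through the chain of C6 and O5, three bonds in all, and the aryl group has to pass from one end of the S4, C6, O5 unit to the other. In the product, a thioester of acetic acid, S4 is the bridge between C3 and C6, and O5 is a terminal oxygen on C6. O5-C6 rises to a double bond, and C6-S4 drops to a single bond.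

Geometries from B3LYP-D3(BJ)/def2-SVP; on them electronic energies in the gas phase, barriers from the reactant at its lowest located minimum. 41.8 kcal/mol at B3LYP-D3(BJ)/def2-SVP, 39.8 kcal/mol at B3LYP-D3(BJ)/def2-TZVP: this step's barrier moves by -2.0 kcal/mol between the two. In its class the 253 steps computed alike have a median move of -2.3 kcal/mol; the middle eight tenths reach from -2.5 kcal/mol to -1.9 kcal/mol: this step lies inside that span. The class's median added to the barrier at B3LYP-D3(BJ)/def2-SVP estimates the barrier at B3LYP-D3(BJ)/def2-TZVP for a next step computed alike, 0.4 kcal/mol being the allowance: it held in eight of ten or more of these steps. The bare distance between this step's two barriers is 2.0 kcal/mol; adding the median gives 39.5 kcal/mol and leaves 0.3 kcal/mol: within the allowance. This step is itself among the 253 steps counted.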